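`[H]/N=[C:1](/C)[N:2](N)[C@H:4](N)[OH:6]`

The groups at the reacting atoms can be read from the drawing: C4 carries the hydroxyl oxygen O6, an amino group and one hydrogen, and its neighbour N2 carries an amino group of its own, in `[H]/N=[C:1](/C)[N:2](N)[C@H:4](N)[OH:6]>>N/[N:2]=[CH:4]/N.[H]/N=[C:1](/C)[OH:6]`. The steps of one class all share one pattern of changing bonds between the same elements; in this step a carbon-oxygen bond forms, a carbon-nitrogen bond breaks, a carbon-oxygen bond breaks and a carbon-nitrogen single bond becomes a double bond; the members are steps that start from one molecule, taken from two public data sets and computed anew. The sorting looks at the changing bonds and at which of them share an atom, at nothing beyond in the molecule; the members hold up to 10 non-hydrogen atoms. The reactant is one acyclic molecule, and its eight non-hydrogen atoms are three carbons, four nitrogens and one oxygen. N2 bears no hydrogen: its three bonds run to C1, to C4 and to its amino nitrogen. C1 is an imine carbon, with a methyl group and a double bond to a nitrogen that carries one hydrogen. C4 is the stereocentre of the reactant. In the step, the C1-O6 bond forms, the N2-C1 bond breaks, the C4-O6 bond breaks, and C4-N2 rises to a double bond. At the saddle point, the reacting atoms C1, N2, C4 and O6 form a ring of four atoms. Two molecules result, each with four non-hydrogen atoms. In `N/[CH:4]=[N:2]/N`, C4 and N2 share the new double bond, and C4 is no longer a stereocentre. In `[H]/N=[C:1](/C)[OH:6]`, the new bond C1-O6 gives C1 a hydroxyl group in the place of N2. Both barriers count from the minimum at the reactant end of the path, at B3LYP-D3(BJ)/def2-SVP, with geometries and harmonic frequencies of that level, as an ideal gas at 298.15 K and 1 atm; in this class one molecule passes through the saddle point. Zero-point energy, thermal enthalpy and entropy all change on the way up; the first two changes, and minus the temperature times the third, make the electronic barrier a free energy of activation. The electronic barrier of this step, 71.3 kcal/mol, becomes 65.8 kcal/mol in free energy: the correction amounts to -5.5 kcal/mol. -1.5 kcal/mol is the entropy term by itself: translation and nearly all rotation of the single molecule carry through to the saddle point unchanged. -2.9 kcal/mol is the median correction over 134 of the class's steps, and -4.4 kcal/mol to -1.5 kcal/mol holds four in five of them; the step told here lies under that range. On a further step of the class take 2.9 kcal/mol off the electronic barrier and keep a margin of 1.5 kcal/mol: that held in at least four of five counted steps. What the median correction gives here, 68.4 kcal/mol, misses the computed 65.8 kcal/mol by 2.6 kcal/mol: outside the margin.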